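The bonds to make and to break can be named by their atom labels from the reaction as drawn: `CC[C:3](C)=[C:7]=O.CC(C)[CH:6]=[O:9]>>CC[C@:3]1(C)[C:7](=O)[O:9][C@H:6]1C(C)C`. As drawn, from left to right, this step is a [2+2] cycloaddition of a ketene with a carbonyl compound to a beta-lactone. On the product side there are two new bonds, C3-C6 and C7-O9. C3-C7 drops to a single bond, and C6-O9 drops to a single bond as well. On the left stands the ketene, a row of three atoms: C3, C7 and the oxygen on C7, joined by two double bonds. C3 carries an ethyl group and a methyl group. Beside it stands isobutyraldehyde. C6 is its aldehyde carbon, with one hydrogen, an isopropyl group and a double bond to O9. On the right stands one molecule, a four-membered ring of C3, C7, O9 and C6. C7 is the carbonyl carbon of a cyclic ester, and O9 is the ring oxygen of that ester. C3 has four carbon neighbours: the ethyl group, the methyl group, C7 and C6. C6 has O9, C3, the hydrogen and the isopropyl group. C3 and C6 are both drawn as stereocentres with a defined configuration. Electronic energies in the gas phase are used throughout; only the level of the energy changes: the geometries are those of B3LYP-D3(BJ)/def2-SVP; reaction energies are differences between the separate, relaxed molecules of the two sides. This step's reaction energy reads -34.7 kcal/mol at B3LYP-D3(BJ)/def2-SVP and -28.3 kcal/mol at B3LYP-D3(BJ)/def2-TZVP; that is a shift of +6.4 kcal/mol. Among the 383 steps counted for this class, the same change of level shifts the reaction energy by +6.3 kcal/mol in the median, by +5.4 kcal/mol to +7.4 kcal/mol in eight of ten; this step, one of those counted, lies inside that span. For a further step of this class, its reaction energy at B3LYP-D3(BJ)/def2-SVP plus 6.3 kcal/mol stands for the one at B3LYP-D3(BJ)/def2-TZVP, give or take 1.1 kcal/mol (how far the span above reaches from its median); the margin tells how well the one level can stand in for the other in this class, not how accurate either is. Applied to this step, the rule turns -34.7 kcal/mol into -28.4 kcal/mol (plus 6.3 kcal/mol); the calculation at B3LYP-D3(BJ)/def2-TZVP has -28.3 kcal/mol, 0.1 kcal/mol away, inside the margin. B3LYP-D3(BJ)/def2-TZVP puts this step's reaction energy too high: on the same geometries ωB97M-V/def2-TZVP gives -36.2 kcal/mol.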